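On seeing `COC(=O)[N-:2][N+:5](C)=[CH2:7].C/[CH:3]=[CH:9]/C=O>>COC(=O)[N:2]1[N:5](C)[CH2:7][C@@H:9](C=O)[C@@H:3]1C`, the forecaster thought at once of the ester group on N2.

The step drawn here, read from left to right, is a 1,3-dipolar cycloaddition of an azomethine imine to an alkene.

Partner A is `[CH2:7]=[N+:5](C)[N-:2]C(=O)OC`, which bears N2, N5 and C7, and partner B is `C/[CH:3]=[CH:9]/C=O`, which bears C3 and C9.

A synthetic chemist can read a good deal straight from that drawing. Partner A has a formal negative charge on N2 and a formal positive charge on N5. N2 carries the ester group, N5 carries a methyl group, and C7 is a methylene end joined to N5 by a double bond. Partner B is a chain of four carbons with a double bond between C3 and C9, a methyl group on C3 and a formyl group on C9. Two bonds form, C7-C9 and N2-C3. C7-N5 drops to a single bond, and C9-C3 drops to a single bond. The product is a five-membered ring of two nitrogens and three carbons, with the two nitrogens side by side.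

The forecaster reasoned that the ester group would pull electron density from N2. It reasoned that C7 would be left as the more reactive end. The forecaster thought the methyl group on C3 would hinder the approach of N2. It expected C7-C9 to be appreciably advanced at the transition state, while N2-C3 would still be long. The forecaster judged the dipole to be stabilised by its ester group. It reasoned that the methyl group would also dampen the reactivity of the alkene. Both features should hold the barrier up. Both forming bonds should be some way from their final lengths at the transition state, and the ring should be only partly closed. The forecaster concluded that the transition state would be central.

Now for the calculation. The path has a single stage, and the saddle point has a single imaginary frequency of 270i cm-1. Its shape is endo and s-cis.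

Take the carbon end of the dipole. The path ends with C7-C9 at 1.55 Å at the product end of the path; the saddle point has C7-C9 at 2.41 Å at the transition state. The forecast of 2.15 Å for C7-C9 proved 0.26 Å too short.

Turn to the nitrogen end of the new ring. The finished ring has N2-C3 at 1.48 Å at the product end of the path, and the saddle point has N2-C3 at 2.06 Å at the transition state. The forecast of 2.45 Å for N2-C3 proved 0.39 Å too long.

Lengths are one measure of a bond and bond orders are another. By bond order is meant the Wiberg bond order in the IAO basis, by charge the IAO charge, at B3LYP-D3(BJ)/def2-SVP. The saddle point carries C7-C9 with a bond order of 0.24 at the transition state and N2-C3 with a bond order of 0.39. The two bonds drawn double in the partners show C7-N5 with a bond order of 1.48 and C9-C3 with a bond order of 1.41. C7-C9 has made 24% of its change in bond order; N2-C3 has made 38% of its change in bond order. The two forming bonds have made 31% of their change in bond order on average.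

Where does that put the transition state on the path? The blind forecast that the transition state would be central does not hold: this is an early transition state.

Charge crosses between the partners as well. Partner A has given up 0.13 e of charge at the transition state, and partner B has taken up 0.13 e of charge at the transition state.

Now the energy. The setting, unless another is named: electronic energy, M06-2X/def2-TZVP//B3LYP-D3(BJ)/def2-SVP, the gas phase, with a barrier measured from the separated molecules. Each partner has to change shape on the way in. The electronic distortion energy of partner B at B3LYP-D3(BJ)/def2-SVP in the gas phase, 10.1 kcal/mol, is larger than that of partner A, 6.3 kcal/mol. Against that cost the calculation sets an electronic interaction energy of -23.3 kcal/mol between the two distorted partners at the transition state at B3LYP-D3(BJ)/def2-SVP in the gas phase.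

For the step as a whole, the drawing on the right side of the arrow comes with a reaction energy of -45.1 kcal/mol in electronic energy between the separate, relaxed molecules of the two sides at M06-2X/def2-TZVP//B3LYP-D3(BJ)/def2-SVP in the gas phase.

That leaves the climb, the figure a chemist wants from the start. One count gives a barrier that comes to 7.3 kcal/mol in electronic energy above the complex of the two partners at M06-2X/def2-TZVP//B3LYP-D3(BJ)/def2-SVP in the gas phase. The other count gives a barrier that comes to 0.4 kcal/mol in electronic energy above the separated molecules at M06-2X/def2-TZVP//B3LYP-D3(BJ)/def2-SVP in the gas phase. The blind forecast of 16.0 kcal/mol for the barrier in electronic energy above the separated molecules at M06-2X/def2-TZVP//B3LYP-D3(BJ)/def2-SVP in the gas phase proved 15.6 kcal/mol too high.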